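What sits on the reacting atoms in `C/C=C/[CH:6]=[CH:4]\[CH:1]=[C:8](\F)[CH3:5]>>C/C=C/[CH2:6]/[CH:4]=[CH:1]\[C:8](F)=[CH2:5]`? C5 is the methyl carbon that carries H5, and it is bonded to C8, which also bears the fluorine. C6, at the other end of the unsaturated chain, carries a propenyl group, while C1 and C4 between them carry only hydrogen.

As drawn, from left to right, this step is a [1,5]-sigmatropic hydrogen shift.

H5-C6 forms and H5-C5 breaks. C5-C8 rises to a double bond and C1-C4 rises to a double bond, while C8-C1 drops to a single bond and C4-C6 drops to a single bond.

What should the climb cost? From the structures one would expect a cyclic transfer of H5 through a delocalised transition state. The forecaster reasoned that the propenyl group on C6 would stabilise that transition state slightly. The fluorine on C8 was thought to have a small effect on the barrier.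

What should the product cost? The forecaster argued that the product would give up one conjugative interaction. A less substituted double bond at C5-C8 should add to that cost. The forecaster mistakenly reasoned that the new terminal methylene would offset part of it, when that methylene is itself what makes this double bond less substituted. On balance the step should end uphill.

Any number needs its convention stated: the level is ωB97M-V/def2-TZVP//B3LYP-D3(BJ)/def2-SVP in the gas phase and the energies are given in electronic energy, unless something else is named; a barrier is counted from the reactant at its lowest located minimum.

How high is the saddle point? The calculation gives a 45.4 kcal/mol barrier in electronic energy above the reactant at its lowest located minimum at ωB97M-V/def2-TZVP//B3LYP-D3(BJ)/def2-SVP in the gas phase. The blind forecast of 33.0 kcal/mol for the barrier in electronic energy above the reactant at its lowest located minimum at ωB97M-V/def2-TZVP//B3LYP-D3(BJ)/def2-SVP in the gas phase was 12.4 kcal/mol too low.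

Is bare electronic energy the only quantity to ask about? With the zero-point term included, the figure is a 42.4 kcal/mol barrier in electronic energy with zero-point energy above the reactant at its lowest located minimum at ωB97M-V/def2-TZVP//B3LYP-D3(BJ)/def2-SVP in the gas phase.

The enthalpy of activation is the difference in enthalpy between the saddle point and the reactant, where each enthalpy holds the electronic energy, the zero-point energy, the thermal energy and the pressure-volume term. For this step it comes to a 41.6 kcal/mol barrier in enthalpy above the reactant at its lowest located minimum at ωB97M-V/def2-TZVP//B3LYP-D3(BJ)/def2-SVP in the gas phase.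

Free energy is the next question, and it needs two further choices named. The harmonic treatment yields a 43.7 kcal/mol barrier in free energy (harmonic, 1 atm) above the reactant at its lowest located minimum at ωB97M-V/def2-TZVP//B3LYP-D3(BJ)/def2-SVP in the gas phase. Its other standard state brings a 43.7 kcal/mol barrier in free energy (harmonic, 1 M) above the reactant at its lowest located minimum at ωB97M-V/def2-TZVP//B3LYP-D3(BJ)/def2-SVP in the gas phase. The treatment of the low modes comes next, with a 43.4 kcal/mol barrier in free energy (low modes after Grimme, 1 atm) above the reactant at its lowest located minimum at ωB97M-V/def2-TZVP//B3LYP-D3(BJ)/def2-SVP in the gas phase. The last change of standard state leaves a 43.4 kcal/mol barrier in free energy (low modes after Grimme, 1 M) above the reactant at its lowest located minimum at ωB97M-V/def2-TZVP//B3LYP-D3(BJ)/def2-SVP in the gas phase.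

Does the answer depend on the functional and basis set? Keeping the same geometries, the barrier in electronic energy above the reactant at its lowest located minimum in the gas phase, always with the saddle point and the minima on both sides as optimised at B3LYP-D3(BJ)/def2-SVP, comes to 43.6 kcal/mol at B3LYP-D3(BJ)/def2-SVP, 45.4 kcal/mol at M06-2X/6-31G(d), 46.2 kcal/mol at M06-2X/def2-TZVP, 45.0 kcal/mol at ωB97X-D/6-311+G(d,p) and 45.4 kcal/mol at ωB97M-V/def2-TZVP. Each shift needs its reference, the level of the geometry itself. In electronic energy in the gas phase, the change from B3LYP-D3(BJ)/def2-SVP to M06-2X/6-31G(d)//B3LYP-D3(BJ)/def2-SVP raises the barrier, counted from the reactant at its lowest located minimum, by 1.8 kcal/mol. In electronic energy in the gas phase, the change from B3LYP-D3(BJ)/def2-SVP to M06-2X/def2-TZVP//B3LYP-D3(BJ)/def2-SVP raises the barrier, counted from the reactant at its lowest located minimum, by 2.6 kcal/mol. In electronic energy in the gas phase, the change from B3LYP-D3(BJ)/def2-SVP to ωB97X-D/6-311+G(d,p)//B3LYP-D3(BJ)/def2-SVP raises the barrier, counted from the reactant at its lowest located minimum, by 1.4 kcal/mol.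

Where does the step lead? The path ends with a 2.5 kcal/mol reaction energy in electronic energy between the minima at the two ends of the path at ωB97M-V/def2-TZVP//B3LYP-D3(BJ)/def2-SVP in the gas phase. The same ends show a 5.0 kcal/mol reaction energy in electronic energy between the minima at the two ends of the path at B3LYP-D3(BJ)/def2-SVP in the gas phase. The other count gives an 8.1 kcal/mol reaction energy in electronic energy between the separate, relaxed molecules of the two sides at ωB97M-V/def2-TZVP//B3LYP-D3(BJ)/def2-SVP in the gas phase. The blind forecast of 5.0 kcal/mol for the reaction energy in electronic energy between the separate, relaxed molecules of the two sides at ωB97M-V/def2-TZVP//B3LYP-D3(BJ)/def2-SVP in the gas phase was 3.1 kcal/mol too low.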